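Which bonds have to be made and broken in `CO[C:1](=[O:2])[N-:3][N+:8]#[C:4]C(F)(F)F>>CO[c:1]1[o:2][c:4](C(F)(F)F)[n:8][n:3]1`? C4-O2 is the one new bond, and it closes the ring. No bond is drawn as broken outright. C1-O2 drops to a single bond, N3-C1 rises to a double bond, and C4-N8 goes from triple to double as drawn. In the product, C1 bears the methoxy group and C4 the trifluoromethyl group.

The step drawn here, read from left to right, is a ring closure of an N-acyl nitrile imine to a 1,3,4-oxadiazole. The ring closes through the carbonyl oxygen of the alkoxycarbonyl group on nitrogen, not through that group's alkoxy oxygen.

On which structures do the energies rest? The saddle point and the minima on both sides were optimised at B3LYP-D3(BJ)/def2-SVP, and each further level is a single point on those structures. Two questions stay open. How high is the barrier at each level? And by how much does each number differ from the one at the level of the geometry?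

For the energies, energies are given in electronic energy at B3LYP-D3(BJ)/def2-SVP in the gas phase and a barrier is counted from the reactant at its lowest located minimum, unless something else is named. With the optimised structures in hand, the calculation arrives at a barrier of 13.5 kcal/mol at B3LYP-D3(BJ)/def2-SVP in the gas phase, in electronic energy, above the reactant at its lowest located minimum.

Three of the single points share one basis set and differ in the functional. The series opens with a barrier of 12.0 kcal/mol at B3LYP/6-31G(d)//B3LYP-D3(BJ)/def2-SVP in the gas phase, in electronic energy, above the reactant at its lowest located minimum. Next comes a barrier of 11.0 kcal/mol at B3LYP-D3(BJ)/6-31G(d)//B3LYP-D3(BJ)/def2-SVP in the gas phase, in electronic energy, above the reactant at its lowest located minimum. The third of this group brings a barrier of 13.1 kcal/mol at M06-2X/6-31G(d)//B3LYP-D3(BJ)/def2-SVP in the gas phase, in electronic energy, above the reactant at its lowest located minimum.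

Then the basis set changes. A further functional on the basis set of the geometry yields a barrier of 13.8 kcal/mol at PBE0-D3(BJ)/def2-SVP//B3LYP-D3(BJ)/def2-SVP in the gas phase, in electronic energy, above the reactant at its lowest located minimum. The last level, with a functional and a basis set of its own, yields a barrier of 13.0 kcal/mol at ωB97X-D/def2-TZVP//B3LYP-D3(BJ)/def2-SVP in the gas phase, in electronic energy, above the reactant at its lowest located minimum.

How much energy separates reactant and product at each level? Computed at the level of the geometry, the step has a reaction energy of -25.7 kcal/mol at B3LYP-D3(BJ)/def2-SVP in the gas phase, in electronic energy, between the reactant and the product, each at its lowest located minimum. The three levels on the shared basis set come next, with a reaction energy of -28.4 kcal/mol at B3LYP/6-31G(d)//B3LYP-D3(BJ)/def2-SVP in the gas phase, in electronic energy, between the reactant and the product, each at its lowest located minimum. Then there is a reaction energy of -29.0 kcal/mol at B3LYP-D3(BJ)/6-31G(d)//B3LYP-D3(BJ)/def2-SVP in the gas phase, in electronic energy, between the reactant and the product, each at its lowest located minimum. The third of them brings a reaction energy of -37.0 kcal/mol at M06-2X/6-31G(d)//B3LYP-D3(BJ)/def2-SVP in the gas phase, in electronic energy, between the reactant and the product, each at its lowest located minimum. For the two remaining levels the values are a reaction energy of -30.4 kcal/mol at PBE0-D3(BJ)/def2-SVP//B3LYP-D3(BJ)/def2-SVP in the gas phase, in electronic energy, between the reactant and the product, each at its lowest located minimum and a reaction energy of -32.6 kcal/mol at ωB97X-D/def2-TZVP//B3LYP-D3(BJ)/def2-SVP in the gas phase, in electronic energy, between the reactant and the product, each at its lowest located minimum.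

How far does each barrier lie from the one at the level of the geometry? Again in the order of the levels above, from B3LYP-D3(BJ)/def2-SVP to B3LYP/6-31G(d)//B3LYP-D3(BJ)/def2-SVP the barrier, counted from the reactant at its lowest located minimum, falls by 1.5 kcal/mol; both barriers are in electronic energy in the gas phase. On the same basis set, from B3LYP-D3(BJ)/def2-SVP to B3LYP-D3(BJ)/6-31G(d)//B3LYP-D3(BJ)/def2-SVP the barrier, counted from the reactant at its lowest located minimum, falls by 2.5 kcal/mol; both barriers are in electronic energy in the gas phase. For the third level on that basis set, from B3LYP-D3(BJ)/def2-SVP to M06-2X/6-31G(d)//B3LYP-D3(BJ)/def2-SVP the barrier, counted from the reactant at its lowest located minimum, moves by 0.4 kcal/mol: the two values count as about the same; both barriers are in electronic energy in the gas phase. On the basis set of the geometry, from B3LYP-D3(BJ)/def2-SVP to PBE0-D3(BJ)/def2-SVP//B3LYP-D3(BJ)/def2-SVP the barrier, counted from the reactant at its lowest located minimum, moves by 0.3 kcal/mol: the two values count as about the same; both barriers are in electronic energy in the gas phase. Finally, from B3LYP-D3(BJ)/def2-SVP to ωB97X-D/def2-TZVP//B3LYP-D3(BJ)/def2-SVP the barrier, counted from the reactant at its lowest located minimum, moves by 0.5 kcal/mol: the two values count as about the same; both barriers are in electronic energy in the gas phase.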